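`N#CC/[CH:1]=[S+:3]/[O-:8].COC(=O)[C:7]#[C:5]C(F)(F)F`

Start with the ring of five reacting atoms at the saddle point, C1, S3, O8, C5 and C7, and with the reaction that brings them into it: `N#CC/[CH:1]=[S+:3]/[O-:8].COC(=O)[C:7]#[C:5]C(F)(F)F>>COC(=O)[C:7]1=[C:5](C(F)(F)F)[O:8][S:3][C@@H:1]1CC#N`. The step drawn here, read from left to right, is a 1,3-dipolar cycloaddition of a sulfine (a thiocarbonyl oxide) to an alkyne.

What are the two molecules? On the left you have the sulfine `N#CC/[CH:1]=[S+:3]/[O-:8]`. Its carbon C1 carries one hydrogen and a cyanomethyl group, which is a methylene carbon joined to a cyano group. C1 is double-bonded to S3, and S3 carries a single-bonded oxygen, O8. Look at the formal charges in the drawing: plus on S3, minus on O8. The partner is the alkyne `COC(=O)[C:7]#[C:5]C(F)(F)F`, whose carbons C7 and C5 are joined by a triple bond. What sits at each end of it? C7 bears a methyl ester group, attached through its carbonyl carbon, and C5 bears a trifluoromethyl group.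

Which atom meets which? Read the labels. C1-C7 forms, so the carbon end of the sulfine joins the alkyne carbon with the ester group. O8-C5 forms, so the oxygen end joins the alkyne carbon with the trifluoromethyl group. That makes two new bonds. C1-S3 drops to a single bond, and C7-C5 drops to a double bond. And S3-O8? You find it drawn as a single bond on both sides of the arrow.

What is new in the product, `COC(=O)[C:7]1=[C:5](C(F)(F)F)[O:8][S:3][C@@H:1]1CC#N`? It has a five-membered ring, closed by the two new bonds, and the formal charges on S3 and O8 are gone. C1 now bears its hydrogen, its cyanomethyl group, S3 and C7, which makes it a stereocentre, drawn here with one configuration.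

B3LYP-D3(BJ)/def2-SVP for energies, geometries and harmonic frequencies alike, ideal gases at 298.15 K and 1 atm each; in this class two molecules meet at the saddle point, and barriers count from the separated molecules. Added here are the changes in zero-point energy and thermal enthalpy and the entropy term, which is minus the temperature times the change in entropy. A correction of +15.1 kcal/mol leads from 2.2 kcal/mol in electronic energy to 17.3 kcal/mol in free energy. Two molecules become one unit at the saddle point, so free motion turns into vibration: the entropy term alone comes to +14.8 kcal/mol. Four in five of 615 counted reactions of the class show a correction from +12.6 kcal/mol to +15.3 kcal/mol, median +13.8 kcal/mol; here it lies inside that range. Among these reactions a correction of +13.8 kcal/mol brought the electronic barrier to the one in free energy, within a margin of 1.5 kcal/mol, in at least four cases in five. For this reaction the sum is 16.0 kcal/mol, the computed barrier 17.3 kcal/mol: a gap of 1.3 kcal/mol, inside the margin. Oxidised sulfur needs a larger basis than def2-SVP. B3LYP-D3(BJ)/def2-SVP puts this step's electronic barrier too low: on the same geometries ωB97M-V/def2-TZVP gives 13.1 kcal/mol.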